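`CO[C:4]1=[C:1](OC)[C@H:2]2CC[C@@H:9]1[C:7]2=[O:6]>>CO[C:4]1=[CH:9]CC[CH:2]=[C:1]1OC.[C-:7]#[O+:6]`

`CO[C:4]1=[C:1](C=O)[C@H:2]2CC[C@@H:9]1[C:7]2=[O:6]>>CO[C:4]1=[CH:9]CC[CH:2]=[C:1]1C=O.[C-:7]#[O+:6]`

The pair shown is made of two reactions of a single class: from left to right as drawn, a cheletropic loss of carbon monoxide from a cyclic ketone to a diene each time.

Same in both the methoxy member and the formyl member: the left-hand side is one bridged bicyclic ketone, with the carbonyl carbon C7 as a one-atom bridge between C2 and C9. A second bridge between those two carbons is the double-bonded pair C1 and C4, and a third is two methylene carbons. The right-hand side is two molecules: carbon monoxide, made of C7 and O6, and a diene with a six-membered ring. Gone on the right: C2-C7 and C9-C7 both break. C1-C4 drops to a single bond. New on the right: C2-C1 rises to a double bond, and so does C4-C9. C7-O6, double in the ketone, is the triple bond of carbon monoxide. The one changed group sits on C1: a methoxy group in the methoxy member, a formyl group in the formyl member. On the left-hand side that puts it on an atom whose own bonds change, next to C2, which is one of the two carbons bonded to C7. On the right-hand side C1 is an inner carbon of the diene, with the group on it.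

The four numbers rest on the structures optimised in the gas phase; what is compared throughout is the electronic reaction energy at B3LYP-D3(BJ)/def2-SVP; lower means further towards the negative; at 1.0 kcal/mol or less apart, two reaction energies are too close to call; a reaction energy is, for both members, the difference between the separate, relaxed molecules of the two sides, left-hand side subtracted from right-hand side.

The methoxy member has a reaction energy of 6.8 kcal/mol in the gas phase, the formyl member one of 12.8 kcal/mol; the two differ by 6.0 kcal/mol, with the methoxy member the lower.

The reaction energies in a conductor-like polarizable continuum model of toluene are 7.3 kcal/mol (the methoxy member) and 13.4 kcal/mol (the formyl member); the two differ by 6.1 kcal/mol, with the methoxy member the lower.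

On paper, the formyl member's reaction forwards and the methoxy member's backwards add up to an exchange, whose energy is the formyl member's reaction energy less the methoxy member's.

As the medium changes, the methoxy member's reaction energy shifts by +0.5 kcal/mol, the formyl member's by +0.6 kcal/mol; the difference was +6.0 kcal/mol and becomes +6.1 kcal/mol: a change of 0.1 kcal/mol.

From 264 reactions of this class 320 pairs were formed and counted: the median shift of a reaction energy is 1.3 kcal/mol in size, the median change of a difference 0.2 kcal/mol; eight in ten differences change by 0.4 kcal/mol or less; 192 pairs can be ranked in the gas phase, and in the conductor-like model of toluene the ranking is unchanged in 178, reversed in none and lost, as too close, in 14; that count includes this pair.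

In the case of one more pair from this class, no correction is applied: the difference in the gas phase is taken over in the conductor-like model of toluene, and eight times out of ten that misses by 0.4 kcal/mol or less; the lower member stays the lower in 178 of 192 pairs that can be ranked; the 0.2 kcal/mol of a difference compares with 1.3 kcal/mol for a reaction energy on its own: at least double; the accuracy of the continuum model is not what these counts test.

This pair: a change of 0.1 kcal/mol in the difference, within the 0.4 kcal/mol that covers eight pairs in ten; and the methoxy member keeps the lower reaction energy from the gas phase to the conductor-like model of toluene.

How often such an estimate holds was counted on some computed cases of the class; for further cases it may hold less often.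

On the same geometries the more reliable ωB97M-V/def2-TZVP gives gas-phase reaction energies of +2.7 kcal/mol for the methoxy member and +7.5 kcal/mol for the formyl member.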